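`C[C@@H]1[C@@H](S(C)(=O)=O)[C@@:5]2(C)[N:7]=[N:8][C@@H:2]1[N:9]=[N:6]2`

Which of the bonds C5-N6, N9-C2, C5-N7, C2-N8, N6-N9 and N7-N8 have to be made and which have to be broken in `C[C@@H]1[C@@H](S(C)(=O)=O)[C@@:5]2(C)[N:7]=[N:8][C@@H:2]1[N:9]=[N:6]2>>C[C@@H]1[C@@H](S(C)(=O)=O)[C:5](C)=[N:7][N:8]=[CH:2]1.[N:9]#[N:6]`?

As drawn, from left to right, this step is a retro-Diels-Alder loss of dinitrogen from the bicyclic adduct of an azine and an alkene.

What is the molecule on the left? It has two bridgeheads, C5 and C2, joined by three bridges of two atoms each. One bridge is the double-bonded pair N7 and N8, with N7 on C5 and N8 on C2. The second is the double-bonded pair N6 and N9, with N6 on C5 and N9 on C2. The third is a pair of ring carbons, each bearing one hydrogen.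

What sits at the two bridgeheads? C5 bears a methyl group, and its ring carbon neighbour bears a methylsulfonyl group. C2 bears a hydrogen, and its ring carbon neighbour bears a methyl group.

What stands on the right? There are two molecules: dinitrogen, and a six-membered ring with two adjacent nitrogens.

How do the bonds change? C5-N6 and N9-C2 break, and no bond forms between atoms that were apart. N6-N9 rises to a triple bond. C5-N7 and C2-N8 each rise to a double bond, and N7-N8 drops to a single bond.

Each reaction energy is taken between the separate, relaxed molecules of the two sides; one set of geometries, optimised at B3LYP-D3(BJ)/def2-SVP, serves both levels; all energies are electronic energies in the gas phase.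

This step's reaction energy is -40.2 kcal/mol at B3LYP/def2-SVP and -34.4 kcal/mol at B3LYP-D3(BJ)/def2-SVP: a shift of +5.8 kcal/mol.

Among the 538 steps counted for this class, the shift has a median of +5.4 kcal/mol, eight of ten from +4.8 kcal/mol to +5.9 kcal/mol; this step, one of those counted, lies inside that span.

For a further step of this class, the reaction energy at B3LYP-D3(BJ)/def2-SVP is estimated as the one at B3LYP/def2-SVP plus 5.4 kcal/mol, allowing 0.6 kcal/mol (how far that span reaches from its median); it is the shift's spread that the margin measures: how near either level comes to the true value is another matter.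

Applied to this step, the rule turns -40.2 kcal/mol into -34.8 kcal/mol (plus 5.4 kcal/mol); the calculation at B3LYP-D3(BJ)/def2-SVP has -34.4 kcal/mol; the two values lie 0.4 kcal/mol apart, inside the margin.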